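A: The forecaster saw the structures, the bonds that change, the level, the medium and what was asked; it saw no number of the calculation. The step as drawn: `CC(C)(C)[C@@H:9]1[CH:4]=[CH:11][CH2:6][CH:8]=[CH:1]1>>CC(C)(C)[c:9]1[cH:4][cH:11][cH:6][cH:8][cH:1]1.[H][H]`

B: What does that drawing amount to?

A: The step drawn here, read from left to right, is a loss of dihydrogen from a cyclohexa-1,4-diene to an arene.

B: Which atom carries what?

A: The drawn ring has six carbons. C9 bears the tert-butyl group and H9, and C6, across the ring, bears H6. The bonds H9-C9 and C6-H6 break, and H9-H6 forms.

B: What did the forecaster make of that?

A: The forecaster reasoned that both hydrogens would leave in a single cyclic transition state, with no radicals or ions involved. The two carbon-hydrogen bonds should stretch in concert as the new bond between the hydrogens forms.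

B: And the barrier?

A: The forecaster mistook the two carbon-hydrogen bonds for strong ones, though both are doubly allylic and so comparatively weak, and reasoned that breaking them at once would cost dearly despite the gain at the product end. The tert-butyl group on C9 was expected to shift the barrier only slightly, leaving it close to that of the ring without the group.

B: Its picture of the saddle point?

A: The carbon-hydrogen bonds should be stretched beyond a normal bond without being broken. The forecaster assumed that the bond between the hydrogens would be fairly tight by then, since such bonding should develop quickly once they approach. The forecaster judged that a hard climb and a favourable outcome would balance, and it concluded that the transition state would be central.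

B: Now the calculation. How high is the climb?

A: The level is ωB97X-D/def2-SVP//B3LYP-D3(BJ)/def2-SVP in the gas phase and the energies are given in free energy (low modes after Grimme, 1 M), unless something else is named; a barrier is counted from the reactant at its lowest located minimum. In the calculation, keeping the structures of the saddle point and of the minima on both sides as B3LYP-D3(BJ)/def2-SVP gave them, the barrier in free energy (low modes after Grimme, 1 M) above the reactant at its lowest located minimum in the gas phase is 40.7 kcal/mol at B3LYP-D3(BJ)/def2-SVP, 44.9 kcal/mol at B3LYP/6-31G(d), 44.8 kcal/mol at M06-2X/6-311+G(d,p), 45.8 kcal/mol at ωB97X-D/6-311+G(d,p) and 45.5 kcal/mol at ωB97X-D/def2-SVP. The blind forecast of 43.0 kcal/mol for the barrier in free energy (low modes after Grimme, 1 M) above the reactant at its lowest located minimum at ωB97X-D/def2-SVP//B3LYP-D3(BJ)/def2-SVP in the gas phase came out 2.5 kcal/mol too low.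

B: And the two ends of the step?

A: Between them the calculation puts a reaction energy of -9.8 kcal/mol in free energy (low modes after Grimme, 1 M) between the separate, relaxed molecules of the two sides at ωB97X-D/def2-SVP//B3LYP-D3(BJ)/def2-SVP in the gas phase.

B: Does a continuum medium change the climb?

A: For the polar case, going from the gas phase to the SMD (solvation model based on density) continuum model of acetonitrile at B3LYP-D3(BJ)/def2-SVP, in electronic energy, moves the barrier, counted from the reactant at its lowest located minimum, by 0.5 kcal/mol, which counts as about the same.

B: Then the geometry. What about the new bond between the hydrogens?

A: The optimised saddle point has a single imaginary frequency of 1444i cm-1. Its new bond stands with H9-H6 at 1.04 Å at the transition state, and the path ends with H9-H6 at 0.76 Å at the product end of the path. The blind forecast of 1.05 Å for H9-H6 at the transition state came out 0.01 Å too long, which counts as a hit.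

B: The bonds that break?

A: The path opens with C6-H6 at 1.11 Å at the reactant end of the path and reaches C6-H6 at 1.48 Å at the transition state. The forecast of 1.38 Å for C6-H6 came out 0.10 Å too short, which counts as a hit.

B: And the bond on the carbon with the tert-butyl group?

A: That one runs from H9-C9 at 1.11 Å at the reactant end of the path to H9-C9 at 1.51 Å at the transition state. H9-C9 at the transition state, 1.51 Å, and C6-H6, 1.48 Å, are about the same.

B: What is the look of the saddle point as a whole?

A: The bond orders are of Wiberg's kind, in the IAO basis and the charges are IAO charges, at B3LYP-D3(BJ)/def2-SVP. The saddle point carries a bond order of 0.42 for H9-H6 at the transition state, a bond order of 0.45 for H9-C9 and a bond order of 0.47 for C6-H6. Along the path the bonds change in one stage, and along the path H9-C9 and C6-H6 change together. On average the three forming and breaking bonds stand at 47% of their change in bond order at the transition state. The blind forecast that the transition state would be central holds: the saddle point is central.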